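Bonds to make in `CC(C)(C)[c:8]1[n:3][n:5][cH:4][n:1][n:10]1.[CH:6]#[CH:2]>>CC(C)(C)[C@:8]12[N:3]=[N:5][C@H:4]([N:1]=[N:10]1)[CH:2]=[CH:6]2`: C8-C6 and C4-C2, two bonds form. C8 carries the tert-butyl group and C4 its hydrogen, and both are atoms of the six-membered ring of `CC(C)(C)[c:8]1[n:3][n:5][cH:4][n:1][n:10]1`. C6 and C2 are the two carbons of `[CH:6]#[CH:2]`. As drawn, C6-C2 goes from a triple to a double bond. C8-N10, N1-C4, C8-N3 and N5-C4 each drop to a single bond, while N10-N1 and N3-N5 each rise to a double bond. In `CC(C)(C)[C@:8]12[CH:6]=[CH:2][C@H:4]([N:5]=[N:3]1)[N:1]=[N:10]2`, C8 and C4 are bridgeheads, linked by three bridges of two atoms each: C6-C2, N3-N5 and N10-N1.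

The step drawn here, read from left to right, is a Diels-Alder reaction of an azine with an alkyne.

Open questions for later me: how high is the climb to the saddle point, how far does that number move when the kind of energy changes, and where does the step land?

Start on the bottom rung of the ladder of energy kinds. Here the level is ωB97M-V/def2-TZVP//B3LYP-D3(BJ)/def2-SVP in the gas phase, energies are told in electronic energy and a barrier is measured from the separated molecules, save where something else is named. On that footing the step has a 17.7 kcal/mol barrier in electronic energy above the separated molecules at ωB97M-V/def2-TZVP//B3LYP-D3(BJ)/def2-SVP in the gas phase.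

Now up the ladder, one rung at a time, with the same saddle point throughout. With zero-point energy included, the step has an 18.8 kcal/mol barrier in electronic energy with zero-point energy above the separated molecules at ωB97M-V/def2-TZVP//B3LYP-D3(BJ)/def2-SVP in the gas phase. At B3LYP-D3(BJ)/def2-SVP in the gas phase, electronic energy with zero-point energy in place of electronic energy raises the barrier, counted from the separated molecules, by 1.1 kcal/mol.

Enthalpy is the next rung. The enthalpy of activation is the enthalpy of the saddle point minus that of the separated reactants at the chosen temperature. The step then has a 17.7 kcal/mol barrier in enthalpy above the separated molecules at ωB97M-V/def2-TZVP//B3LYP-D3(BJ)/def2-SVP in the gas phase. At B3LYP-D3(BJ)/def2-SVP in the gas phase, enthalpy in place of electronic energy moves the barrier, counted from the separated molecules, by 0.0 kcal/mol: the two values count as about the same.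

Free energy comes in four versions: two treatments of the low modes, each at two standard states. The harmonic treatment gives a 29.9 kcal/mol barrier in free energy (harmonic, 1 atm) above the separated molecules at ωB97M-V/def2-TZVP//B3LYP-D3(BJ)/def2-SVP in the gas phase. At B3LYP-D3(BJ)/def2-SVP in the gas phase, free energy (harmonic, 1 atm) in place of electronic energy raises the barrier, counted from the separated molecules, by 12.2 kcal/mol. Low modes handled after Grimme give a 29.7 kcal/mol barrier in free energy (low modes after Grimme, 1 atm) above the separated molecules at ωB97M-V/def2-TZVP//B3LYP-D3(BJ)/def2-SVP in the gas phase.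

Next, the standard state changes. The harmonic treatment now gives a 28.0 kcal/mol barrier in free energy (harmonic, 1 M) above the separated molecules at ωB97M-V/def2-TZVP//B3LYP-D3(BJ)/def2-SVP in the gas phase. The Grimme treatment gives a 27.8 kcal/mol barrier in free energy (low modes after Grimme, 1 M) above the separated molecules at ωB97M-V/def2-TZVP//B3LYP-D3(BJ)/def2-SVP in the gas phase.

Last question: where does the step land?

The step has a reaction energy of -37.2 kcal/mol in electronic energy between the minima at the two ends of the path at B3LYP-D3(BJ)/def2-SVP in the gas phase. It has a reaction energy of -37.5 kcal/mol in electronic energy between the minima at the two ends of the path at ωB97M-V/def2-TZVP//B3LYP-D3(BJ)/def2-SVP in the gas phase.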